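Notes to self on this one. Start with what sits where in `CC[C:8](C)=[N+:2]=[N-:7].COC(=O)[CH:4]=[CH2:6]>>CC[C@:8]1(C)[N:2]=[N:7][C@@H:4](C(=O)OC)[CH2:6]1`. The diazo carbon C8 carries a methyl group and an ethyl group and has no hydrogen. C8 is double-bonded to N2, which bears the formal plus charge, and N2 is double-bonded to the terminal N7, which bears the formal minus charge. On the other partner, C4 carries one hydrogen and the methyl ester group. C6 is the methylene end of the carbon-carbon double bond, with two hydrogens and no other substituent.

Now the product, atom by atom. Its ring runs C8, N2, N7, C4, C6 and back to C8: five atoms, with a nitrogen-nitrogen double bond inside. Nothing leaves, and every atom of both partners is still there. Two bonds form. C8-C6 joins the carbon with the two alkyl groups to the methylene end, and N7-C4 joins the terminal nitrogen to the carbon with the ester. C8-N2 drops to a single bond, and so does C6-C4. The formal charges on N2 and N7 are gone in the product as drawn. The methyl and ethyl groups stay on C8, and the hydrogen and the ester stay on C4. Both C8 and C4 are stereocentres in the product, each with four different groups on it. At the saddle point in the calculation the ester carbonyl group is s-cis to the reacting C6-C4 double bond, and there the reacting atoms form a ring of five atoms.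

Each number in a solvent rests on single points at the gas-phase geometries, in electronic energy at B3LYP-D3(BJ)/def2-SVP, and is set against the gas phase; the barrier is counted from the complex of the two partners; up to 0.5 kcal/mol counts as about the same. For this ring closure the calculation gives a barrier of 8.1 kcal/mol in the gas phase. In the conductor-like model acetonitrile lowers the barrier by 1.3 kcal/mol and toluene lowers it by 0.7 kcal/mol. The ester group on C4 has no bond on the list of changes. In SMD acetonitrile lowers the barrier by 1.1 kcal/mol and toluene lowers it by 0.4 kcal/mol: the second counts as about the same as in the gas phase. In the product C6 is the ring methylene between C8 and C4. Which of the two continuum models is used, the conductor-like one or SMD, moves the barrier by no more than 0.5 kcal/mol for either solvent. By charge is meant the IAO charge. The labelled atoms are the diazo carbon C8, the nitrogens N2 and N7, and the alkene carbons C4 and C6; C8-C6 and N7-C4 form, C8-N2 and C6-C4 drop to a single bond, and N2-N7 is drawn double on both sides of the arrow. The labelled atoms bear about as much charge, whatever its sign, at the transition state as at the reactant end of the path. Take 100 steps computed alike whose labelled atoms bear about as much charge, signs aside, at the transition state: acetonitrile in the conductor-like model lowers the barrier in 51 of them, leaves it about the same in 33 and raises it in 16; this step is among the 51 with the lower barrier; in SMD acetonitrile lowers this step's barrier.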